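What becomes of the two molecules in `Cl[C:3]#[N+:2][N-:4]c1ccccc1.CN(C)[C:7]#[N:6]>>CN(C)[c:7]1[n:4](-c2ccccc2)[n:2][c:3](Cl)[n:6]1`, and which bonds have to be made and broken?

Two bonds have to be made, C3-N6 and N4-C7.

As drawn, from left to right, this step is a 1,3-dipolar cycloaddition of a nitrile imine to a nitrile.

Take the left-hand molecule, `Cl[C:3]#[N+:2][N-:4]c1ccccc1`. Its chain starts with a chlorine on C3, continues through the triple bond C3-N2 and the single bond N2-N4, and ends with a phenyl group on N4. N2 carries a formal positive charge and N4 a formal negative charge, and the molecule as a whole is neutral. The right-hand molecule, `CN(C)[C:7]#[N:6]`, is a nitrile: a dimethylamino group stands on C7 through its nitrogen, and C7 is joined to N6 by a triple bond. N6 is the end atom and carries no substituent.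

On the product side stands one molecule, `CN(C)[c:7]1[n:6][c:3](Cl)[n:2][n:4]1-c1ccccc1`, built around a ring of five atoms: C7, N4, N2, C3 and N6, with N6 closing back onto C7. Three of these ring atoms are nitrogen and two are carbon. The new bond C3-N6 joins the chlorine-bearing carbon of the left-hand molecule to the end nitrogen of the nitrile. The new bond N4-C7 joins the phenyl-bearing nitrogen to the carbon with the dimethylamino group. The product is drawn with no triple bond; the atoms of both former triple bonds are neighbours in the ring. The product is drawn with no formal charges.

The two levels differ in how the energy is computed, not in the structures: the geometries are those of B3LYP-D3(BJ)/def2-SVP; all energies are electronic energies in the gas phase; reaction energies are differences between the separate, relaxed molecules of the two sides.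

This step's reaction energy is -87.1 kcal/mol at B3LYP-D3(BJ)/def2-SVP and -78.6 kcal/mol at B3LYP-D3(BJ)/def2-TZVP: the reaction energy shifts by +8.5 kcal/mol.

In this class, with 63 steps counted, the same change of level shifts the reaction energy by +9.2 kcal/mol in the median, by +8.1 kcal/mol to +10.5 kcal/mol in eight of ten; this step is among those counted and lies inside that span.

As to a further step of the class, add 9.2 kcal/mol to the value at B3LYP-D3(BJ)/def2-SVP, and the result estimates that step's reaction energy at B3LYP-D3(BJ)/def2-TZVP, give or take 1.3 kcal/mol (how far that span reaches from its median); the margin tells how well the one level can stand in for the other in this class, not how accurate either is.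

Applied to this step, the rule turns -87.1 kcal/mol into -77.9 kcal/mol (plus 9.2 kcal/mol); the calculation at B3LYP-D3(BJ)/def2-TZVP has -78.6 kcal/mol, a gap of 0.7 kcal/mol, inside the margin. With the geometries unchanged, a better level, ωB97M-V/def2-TZVP, gives this step a reaction energy of -92.6 kcal/mol.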